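At the reactant end two molecules stand side by side with every bond as drawn. One is `COC(=O)[C:1](C)=[N+:3]=[N-:5]`. Its carbon C1 carries a methyl group and a methyl ester group and is doubly bonded to N3, which bears a formal positive charge; N3 in turn is doubly bonded to the terminal N5, which bears a formal negative charge. The other is `FC(F)(F)[C:6]#[CH:8]`, an alkyne whose carbon C6 carries the trifluoromethyl group and whose carbon C8 carries a hydrogen.

The product is `COC(=O)[C@:1]1(C)[N:3]=[N:5][C:6](C(F)(F)F)=[CH:8]1`, a ring of five atoms. Reading round it gives C1, N3, N5, C6 and C8. Two bonds form: C1-C8 is a new bond, and N5-C6 is a new bond. Inside the partners, C1-N3 drops to a single bond, and the triple bond C8-C6 is drawn as a double bond in the ring. C1 ends with four different neighbours and is a stereocentre in the product.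

Several things are open. Where do the four atoms of the two new bonds stand when the bonds begin to change, and what has the energy become by then? Where on the path does the transition state lie, and how high? Do the bond changes come in one stage or in several? And how complete is the ring near the end of the path?

Two conventions are needed for the answers. For the bonds, charges are IAO charges and bond orders are Wiberg bond orders in the IAO basis. For the energies, what follows is electronic energy at B3LYP-D3(BJ)/def2-SVP in the gas phase wherever nothing else is named, with each barrier counted from the complex of the two partners.

The place to look at the start of the stretch is the pair of gaps between the partners, from C1 across to C8 and from N5 across to C6. In the calculation, at 1% of the stretch of the path in which the bonds change the electronic energy at B3LYP-D3(BJ)/def2-SVP in the gas phase is 9.8 kcal/mol above the complex of the two partners, with C1-C8 at 2.59 Å (bond order 0.06), N5-C6 at 2.63 Å (0.05).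

The next question is where the top of the path lies. The reacting atoms form a ring of five atoms there, with the ester carbonyl group and the C1-N3 bond in the arrangement called s-trans. On the scale of the bond changes, the transition state lies at 34% of the stretch of the path in which the bonds change. As a verdict on that position, judged by how far the bond changes have come, the transition state is early.

What do the two gaps look like at this point? The optimised structure answers for both bonds at once: at 34% of the stretch of the path in which the bonds change the electronic energy at B3LYP-D3(BJ)/def2-SVP in the gas phase is 17.2 kcal/mol above the complex of the two partners, with C1-C8 at 2.21 Å (bond order 0.31), N5-C6 at 2.29 Å (0.25).

How high is the climb, then? The path's own top corresponds to a barrier in electronic energy above the complex of the two partners at B3LYP-D3(BJ)/def2-SVP in the gas phase that comes to 17.2 kcal/mol. A single-point energy on the same geometries yields a barrier in electronic energy above the complex of the two partners at ωB97M-V/def2-TZVP//B3LYP-D3(BJ)/def2-SVP in the gas phase that comes to 18.0 kcal/mol.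

Now the manner of the change. As drawn, four bonds alter their order in this step, two of them new, and the question is whether the path divides their changes into separate parts. Computed bond orders followed from point to point settle it: along the path the bonds change in one stage.

For each new bond there is also a midpoint of its own change to locate. For the carbon-carbon bond, C1-C8 reaches half of its change at 46% of the stretch of the path in which the bonds change. For the nitrogen-carbon bond, N5-C6 reaches half of its change at 56% of that stretch.

What remains is the product end, where the thing to look at is the closed ring and the two bonds that closed it. There at 97% of the stretch of the path in which the bonds change the electronic energy at B3LYP-D3(BJ)/def2-SVP in the gas phase is 29.8 kcal/mol below the complex of the two partners, with C1-C8 at 1.55 Å (bond order 0.97), N5-C6 at 1.56 Å (0.98).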